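I start where the forecaster started. It could see the drawn structures, the bonds that change, the level and the medium. The reaction as drawn is `C#[C:9][C:3](C)(C)[CH2:7][C:4](C)=O>>C[C:3](C)=[CH2:7].C#[C:9][C:4](C)=O`. It could see no energy, no length and no charge.

I read the drawing first. C3 carries two methyl groups, the alkynyl carbon C9 and the methylene carbon C7. C7 is joined to the carbonyl carbon C4, which also bears a methyl group. On the product side C9 sits on C4, and C3 and C7 share a double bond. C4-C9 forms. C3-C9 breaks and C7-C4 breaks. C3-C7 rises to a double bond. The reacting atoms C3, C7, C4 and C9 form a ring of four atoms at the transition state.

Now the forecaster's reasoning. It judged a four-membered cyclic crossing of this kind electronically unfavourable for a thermal path. The forecaster reasoned that the barrier should be high. It thought the triple bond at C9 could bridge C3 and C4 and stabilise the crossing in part. The forecaster expected the carbonyl group at C4 to accept C9 and expected its oxygen to take up charge. The two methyl groups on C3 should stabilise the developing alkene. The forecaster concluded that all this help would lower the cost only somewhat.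

The forecaster pictured C9 roughly midway between C3 and C4 in a bridging arrangement. It expected C3-C9 to be appreciably stretched. It expected C7-C4 to be somewhat less stretched, with the carbonyl and the incoming C9 assisting its cleavage. The forecaster reasoned that bond breaking and bond making would both be well advanced and that neither would be complete. It pictured a symmetric-looking bridged ring and judged that the transition state would be central.

I go to the calculation now, one item at a time. Energy comes next. The level is B3LYP-D3(BJ)/def2-SVP in the gas phase and the energies are given in electronic energy, unless something else is named; a barrier is counted from the minimum at the reactant end of the path. I take the two ends of the path before the climb. Here I have a 21.4 kcal/mol reaction energy in electronic energy between the minima at the two ends of the path at B3LYP-D3(BJ)/def2-SVP in the gas phase. Now the climb, in three numbers. The calculation gives an 81.0 kcal/mol barrier in electronic energy above the minimum at the reactant end of the path at M06-2X/def2-TZVP//B3LYP-D3(BJ)/def2-SVP in the gas phase. Beside it stands an 80.7 kcal/mol barrier in electronic energy above the minimum at the reactant end of the path at ωB97M-V/def2-TZVP//B3LYP-D3(BJ)/def2-SVP in the gas phase. Last I put a 76.6 kcal/mol barrier in electronic energy above the minimum at the reactant end of the path at B3LYP-D3(BJ)/def2-SVP in the gas phase. The blind forecast of 55.0 kcal/mol for the barrier in electronic energy above the minimum at the reactant end of the path at B3LYP-D3(BJ)/def2-SVP in the gas phase was 21.6 kcal/mol too low.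

Now the lengths. I take C3-C9. The optimised structures have a C3-C9 distance of 1.47 Å at the reactant end of the path and a C3-C9 distance of 2.10 Å at the transition state. The forecast of 2.20 Å for C3-C9 was 0.10 Å too long, which counts as a hit.

I turn to C7-C4. Its two points are a C7-C4 distance of 1.53 Å at the reactant end of the path and a C7-C4 distance of 1.65 Å at the transition state. The forecast of 2.10 Å for C7-C4 was 0.45 Å too long.

The new bond is C4-C9. At the transition state I have a C4-C9 distance of 1.68 Å, and the product end of the path has a C4-C9 distance of 1.46 Å at the product end of the path. Set side by side, C4-C9 at the transition state, 1.68 Å, is shorter than C3-C9, 2.10 Å. So C9 sits nearer to C4 than in the forecaster's picture, which put it roughly midway between C3 and C4.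

How far has each bond come, and where does charge go? Charges are IAO charges and bond orders are Wiberg bond orders in the IAO basis. C3 carries a charge of 0.05 e on C3 at the reactant end of the path and a charge of 0.22 e on C3 at the transition state. C9 carries a charge of -0.03 e on C9 at the reactant end of the path and a charge of -0.13 e on C9 at the transition state.

Now the bond orders. I write down C4-C9 with a bond order of 0.70, C3-C9 with a bond order of 0.30 and C7-C4 with a bond order of 0.77. There is also C3-C7 with a bond order of 1.10.

I put these on a common scale. For the bond that forms, C4-C9 has made 68% of its change in bond order. For the bond that C9 leaves, C3-C9 has made 71% of its change in bond order. For the bond to the methylene carbon, C7-C4 has made 20% of its change in bond order. Along the path C7-C4 lags behind C4-C9, and along the path C7-C4 lags behind C3-C9. How many stages does the path have? The path runs in one stage. On average the three forming and breaking bonds stand at 53% of their change in bond order at the transition state. The blind forecast that the transition state would be central holds: the saddle point is central.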